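`[Pd+:5]([c:2]1c(n2cc(C)sc2n1)C1C(C(=O)OCC)=C(C)NC(=C1C(OCC)=O)C)(<-[P:3](c1ccccc1)(C)C)<-[OH:4][B-:1](O)(O)[c:6]1ccc(cc1)F`

Around the metal Pd5 stand a ring carbon C2, a phosphorus P3 and a hydroxy oxygen O4, and that oxygen leads on to the boron B1: `[Pd+:5]([c:2]1c(n2cc(C)sc2n1)C1C(C(=O)OCC)=C(C)NC(=C1C(OCC)=O)C)(<-[P:3](c1ccccc1)(C)C)<-[OH:4][B-:1](O)(O)[c:6]1ccc(cc1)F>>[Pd:5]([c:6]1ccc(F)cc1)(<-[OH:4][B:1](O)O)([c:2]1c(n2cc(sc2n1)C)C1C(C(=O)OCC)=C(NC(C)=C1C(=O)OCC)C)<-[P:3](c1ccccc1)(C)C`. C2 belongs to a fused thiazole and imidazole system with a methyl group on the thiazole ring. Its neighbour in the imidazole ring carries a dihydropyridine ring, attached through the saturated ring carbon and bearing two ethyl ester groups and two methyl groups. Pd5 carries dimethylphenylphosphine through P3. B1 carries O4, two further hydroxy groups and a fluorophenyl ring through C6. The drawing marks a positive charge on Pd5 and a negative charge on B1, and both marks are gone from the end form, where O4 stays on Pd5 with B1 still attached to it. The step is an aryl transfer from boron to palladium (a transmetalation). C6 leaves B1 for Pd5. The fused rings, the dihydropyridine ring, its ester groups and the fluorine all stay as drawn. Behind both energies and geometries stands OrbMol v2, which is a neural network potential. The drawing fixes connections alone, with its lines giving neither distances nor angles, and some questions stay open. Does C6 touch the metal before the step begins? The drawing leaves it out, but C6 bridges B1 and Pd5 from the start. How does the aryl carbon travel between its two partners? Pd5-C6 measures 2.16 Å in the transition structure, against 2.35 Å in the first minimum and 2.04 Å in the second minimum. C6-B1 is 1.65 Å in the first minimum and 2.01 Å at the saddle point. What happens meanwhile to the bonds that carry the other groups on the metal? In the first minimum Pd5-C2 is 1.97 Å, at the transition state 1.97 Å, in the second minimum 1.96 Å. Pd5-P3 is 2.30 Å at the saddle, against 2.24 Å in the first minimum and 2.37 Å in the second minimum. How do the four atoms stand round Pd5 along the path? Around Pd5, C6 faces P3 and O4 faces C2 at the saddle point. In the first minimum the angle C2-Pd5-C6 is 109°, at the transition state 92°, in the second minimum 86°. The angle C2-Pd5-O4 passes from 178° in the first minimum to 175° at the saddle and to 171° in the second minimum. The potential imitates ωB97M-V with def2-TZVPD. What does the passage from start to end cost in energy? The scale is gas-phase electronic energy, from the starting form. The path crosses a saddle point 11.1 kcal/mol above the start. A single initial conformer stands behind the barrier. End minus start is -0.6 kcal/mol, too little to call one the lower. No further arrangement of the groups round palladium was computed.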